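How high is the barrier for this ring closure on gold? We put the step on the board and look at it first: `[Au+:3]<-1(<-[C:4]2N(C=CN2c2c(C)cc(C)cc2C)c2c(C)cc(cc2C)C)<-[C:5](c2c([OH:1])c(CSc3ccccc3)cc(c2)OC)#[C:2]1C>>[Au:3](<-[C:4]1N(C=CN1c1c(C)cc(C)cc1C)c1c(C)cc(cc1C)C)[c:5]1[c:2]([oH+:1]c2c1cc(cc2CSc1ccccc1)OC)C`. Both geometries and energies were computed with a neural network potential named OrbMol v2. We read the drawing from the metal outward. An arrow in the drawing marks a ligand atom that lends electrons to the metal, and neighbouring carbons with arrows are held side-on as one unit. In the starting complex Au3 holds a dimesityl imidazolylidene carbene. The carbene carbon is C4, bonded to both nitrogens of its ring. The other partner of Au3 is the alkyne C5-C2, where C2 carries a methyl group and C5 carries an aryl ring. That aryl ring holds the hydroxyl oxygen O1 on the carbon next to the one bonded to C5. A phenylthiomethyl group sits beside the hydroxyl, and a methoxy group sits across the ring from it. The step is the attack of an ortho heteroatom on an aryl alkyne bound to gold. As drawn, C2-O1 forms while Au3-C2 breaks. In the final form we see a benzofuran ring that contains O1, C2 and C5, with a hydrogen still on O1, while Au3 stays bonded to C4 and C5. The complex holds a single positive charge in all, and no counterion was included.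

The drawing leaves several questions open. How far has O1 travelled toward C2 at the top? Has Au3 already let go of C2 by then? How much does the alkyne stretch, and how does gold slide along it? Does the carbene stay opposite C5 throughout? We take the shape first. Au3-C2 passes from 2.23 Å at the outset to 2.90 Å at the top and to 3.02 Å at the finish. At the top C2-O1 is 1.89 Å, at the finish 1.53 Å. Au3-C5 passes from 2.21 Å through 2.06 Å at the top to 2.04 Å, and the angle Au3-C5-C2 runs from 75° through 118° at the top to 126°. At the outset C5-C2 is 1.23 Å, at the top 1.28 Å, at the finish 1.32 Å. The angle C4-Au3-C5 is 179° both at the top and at the finish.

Now we turn to the energies. OrbMol v2 imitates ωB97M-V/def2-TZVPD; a small network trained at that level on similar steps corrected its electronic energies. Zero-point energy is left out of the electronic energies. Numbers mean gas-phase electronic energy, measured from the starting minimum. The step passes through a saddle point 11.7 kcal/mol above the start. The path began from a single initial conformer. Counted from the start, the final form is 8.0 kcal/mol higher. From there we are left with a return barrier of 3.7 kcal/mol.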